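Question: chloroketene and a cyclic enol ether can close a four-membered ring in two orientations; which bonds does each orientation make, how high is each barrier, and what sets the two transition states apart?

Start with what the drawings show. The ketene `O=[C:7]=[CH:2]Cl` has a central carbon, C7, doubly bonded to oxygen on one side and to C2 on the other, and C2 carries the chlorine and one hydrogen. The partner `C1CO[CH:5]=[CH:1]C1` is a six-membered ring holding one oxygen and one double bond, C5-C1. C5 is bonded directly to the ring oxygen, while C1 has a methylene group of the ring as its neighbour.

The fork lies in which end of the ketene meets which end of the alkene. On path 2, written `O=[C:7]=[CH:2]Cl.C1CO[CH:5]=[CH:1]C1>>O=[C:7]1[C@H:2](Cl)[C@H:1]2CCCO[C@@H:5]12`, C7-C5 forms and C2-C1 forms, so the carbonyl carbon ends up attached to the carbon that bears the ring oxygen. On path 1, written `O=[C:7]=[CH:2]Cl.C1CO[CH:5]=[CH:1]C1>>O=[C:7]1[C@@H:2](Cl)[C@@H:5]2OCCC[C@H:1]12`, C7-C1 forms and C2-C5 forms, so the chlorinated carbon ends up attached to the carbon that bears the ring oxygen. In both cases C2-C7 drops to a single bond, the alkene double bond drops to a single bond as well, and a cyclobutanone fused to the oxygen ring results.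

From the structures alone, the forecaster reasoned that C7 should be the electrophilic site of the ketene. It reasoned that the lone pair of the ring oxygen would make C1 the nucleophilic end of the alkene, and that C5 would be the place where positive charge could be stabilised. The forecaster argued that joining C7 to C1 would put the developing positive charge on C5, next to the oxygen. The opposite pairing was expected to push positive character onto C1, which would have no stabilising neighbour. The chlorine was expected to tilt both paths alike. The forecaster expected that path 1 would have the clearly lower barrier.

A word on conventions comes before any energy: unless something else is named, an energy here is an electronic energy at ωB97M-V/def2-TZVP on geometries from B3LYP-D3(BJ)/def2-SVP in the gas phase, and a barrier is counted from the separated molecules. On the question of order, the blind forecast that path 1 would have the lower barrier holds: the barrier in electronic energy above the separated molecules at ωB97M-V/def2-TZVP//B3LYP-D3(BJ)/def2-SVP in the gas phase on path 2, 23.4 kcal/mol, is higher than that on path 1, 14.5 kcal/mol. Regarding the size of the separation, the blind forecast of 7.0 kcal/mol for the gap by which path 1 would lie below the other, both barriers taken in electronic energy above the separated molecules at ωB97M-V/def2-TZVP//B3LYP-D3(BJ)/def2-SVP in the gas phase, came out 1.9 kcal/mol too small, which counts as a hit.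

From the common zero of the two separated molecules, the calculation finds that the barrier in electronic energy above the separated molecules at ωB97M-V/def2-TZVP//B3LYP-D3(BJ)/def2-SVP in the gas phase of path 1 lies 8.9 kcal/mol below that of path 2. Accordingly, path 1 is favoured over path 2, of the paths computed. Both ring closures release energy: path 2 has a reaction energy of -28.1 kcal/mol in electronic energy between the separate, relaxed molecules of the two sides at ωB97M-V/def2-TZVP//B3LYP-D3(BJ)/def2-SVP in the gas phase on path 2. Path 1 has a reaction energy of -31.3 kcal/mol in electronic energy between the separate, relaxed molecules of the two sides at ωB97M-V/def2-TZVP//B3LYP-D3(BJ)/def2-SVP in the gas phase on path 1.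

Now to the transition states themselves, where by bond order is meant the Wiberg bond order in the IAO basis, by charge the IAO charge, at B3LYP-D3(BJ)/def2-SVP. How far have the two new bonds come on path 2? There C7-C5 has made 66% of its change in bond order at the transition state of path 2, whereas C2-C1 has made 27% of its change in bond order. As to its place along the path, the transition state of path 2 is central. The same question for path 1 has this answer: C7-C1 has made 61% of its change in bond order at the transition state of path 1, and C2-C5 has made 14% of its change in bond order. In position, the transition state of path 1 is early.

The alkene carbons come next. The saddle point of path 2 shows C5 with a charge of 0.05 e at the transition state of path 2 and C1 with a charge of -0.07 e. Its counterpart has C5 with a charge of 0.15 e at the transition state of path 1 and C1 with a charge of -0.20 e. For the carbonyl carbon of the ketene, the charge on C7 at the transition state of path 2, 0.32 e, and that at the transition state of path 1, 0.30 e, are about the same. For the chlorinated carbon, the charge on C2 at the transition state of path 1, -0.34 e, is more negative than that at the transition state of path 2, -0.27 e.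

Does the charge on C2 go along with the barrier here?

In this pair the lower barrier in electronic energy above the separated molecules at ωB97M-V/def2-TZVP//B3LYP-D3(BJ)/def2-SVP in the gas phase goes with the more negative charge on C2 at the transition state.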